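`COc1cccc(C[CH2:5][C:8](=O)[CH:3]=[N+:1]=[N-:7])c1>>COc1cccc(C[CH2:5][CH:3]=[C:8]=O)c1.[N:1]#[N:7]`

`O=[C:8]([CH:3]=[N+:1]=[N-:7])[CH2:5]CC1CCC1>>[N:7]#[N:1].O=[C:8]=[CH:3][CH2:5]CC1CCC1`

Taken from left to right as drawn, each of the two reactions is a Wolff rearrangement.

The 3-methoxyphenyl member and the cyclobutyl member share one reacting core. On the left-hand side of each stands a single molecule, a diazo ketone: the carbonyl carbon C8 is bonded to the methylene carbon C5 and to C3, and C3 carries a hydrogen and the diazo unit, with a formal positive charge on N1 and a formal negative charge on N7. On the right-hand side of each stand two molecules, a ketene and a nitrogen molecule. One bond is new on the right: C5-C3 forms, which puts the methylene carbon on C3. Two bonds are gone: C5-C8 breaks and C3-N1 breaks. C8-C3 rises to a double bond, and N1-N7, drawn double on the left, is a triple bond on the right. The one group that is changed ends the chain: a 3-methoxyphenyl ring in the 3-methoxyphenyl member, a cyclobutyl ring in the cyclobutyl member. On the left-hand side this group is bonded to an unlabelled methylene carbon, and that carbon is bonded to C5. The group therefore stands neither on an atom whose bonds change nor next to one: a single carbon separates it from C5, on the left-hand side and in the ketene on the right-hand side alike.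

A difference of 1.0 kcal/mol or less is too close to call; above that, the lower reaction energy is the more negative or less positive one; both reaction energies are defined alike: the difference between the separate, relaxed molecules of the two sides, with the left-hand side subtracted; the four numbers rest on the structures optimised at B3LYP-D3(BJ)/def2-SVP; the four reaction energies are electronic energies, computed for the gas phase.

For the reaction energy at B3LYP-D3(BJ)/def2-SVP the calculation returns -20.4 kcal/mol for the 3-methoxyphenyl member and -21.4 kcal/mol for the cyclobutyl member; the two differ by 1.0 kcal/mol: too close to call.

At B3LYP-D3(BJ)/def2-TZVP, -25.7 kcal/mol is computed as the reaction energy of the 3-methoxyphenyl member, -27.1 kcal/mol as that of the cyclobutyl member: the cyclobutyl member is lower in reaction energy by 1.4 kcal/mol.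

On paper, the cyclobutyl member's reaction forwards and the 3-methoxyphenyl member's backwards add up to an exchange, whose energy is the cyclobutyl member's reaction energy less the 3-methoxyphenyl member's.

The 3-methoxyphenyl member's reaction energy shifts by -5.3 kcal/mol between B3LYP-D3(BJ)/def2-SVP and B3LYP-D3(BJ)/def2-TZVP; the cyclobutyl member's shifts by -5.7 kcal/mol; that takes the difference from -1.0 kcal/mol to -1.4 kcal/mol: a change of 0.4 kcal/mol.

From 108 reactions of this class 135 pairs were formed and counted: signs aside, the median is 5.7 kcal/mol for a reaction energy's shift and 0.4 kcal/mol for a difference's change, and 0.8 kcal/mol bounds the change in eight pairs out of ten; a lower member is named at B3LYP-D3(BJ)/def2-SVP in 63 pairs; at B3LYP-D3(BJ)/def2-TZVP that member stays lower in 53, gives way in none, and the call is too close in 10; the pairs counted for the class include this pair.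

If a further pair from the class is to be judged, the difference at B3LYP-D3(BJ)/def2-TZVP can be put equal to the one at B3LYP-D3(BJ)/def2-SVP, a rule that is off by 0.8 kcal/mol or less eight times out of ten; the ranking is kept in 53 of 63 ranked pairs; single reaction energies are shifted at least twice as much, 5.7 kcal/mol against 0.4 kcal/mol in the median; agreement between the two settings is counted; the accuracy of either level is a separate matter.

In this pair the difference changes by 0.4 kcal/mol, within the rule's 0.8 kcal/mol; at B3LYP-D3(BJ)/def2-SVP no lower member can be named, while at B3LYP-D3(BJ)/def2-TZVP the cyclobutyl member lies lower.

How often such an estimate holds was counted on some computed cases of the class; for further cases it may hold less often.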